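`C[N:1]=[N+:8]=[N-:3].c1cncc(C[C:5]#[CH:6])c1`

The bonds that have to be made are N1-C5 and N3-C6, in the reaction `C[N:1]=[N+:8]=[N-:3].c1cncc(C[C:5]#[CH:6])c1>>C[n:1]1[n:8][n:3][cH:6][c:5]1Cc1cccnc1`. No bond has to be broken outright: N1-N8 and N8-N3, drawn double in the azide, and C5-C6, drawn triple in the alkyne, all stand on the right as bonds of the new ring. As drawn, from left to right, this step is a 1,3-dipolar cycloaddition of an azide to an alkyne.

The azide `C[N:1]=[N+:8]=[N-:3]` is a chain of three nitrogens: N1 carries the methyl group, N8 in the middle has the formal positive charge, and N3 at the end has the formal negative charge. The alkyne `[CH:6]#[C:5]Cc1cccnc1` has C6 at its terminus, carrying the one hydrogen, while C5 carries the methylene group that links it to the pyridine ring. As drawn, N1 pairs with C5 and N3 with C6, so the five atoms N1, N8, N3, C6 and C5 close a ring in `C[n:1]1[n:8][n:3][cH:6][c:5]1Cc1cccnc1`, with the methyl group on N1 and the methylene group on C5 as neighbours across the new bond. The other pairing of the ends is not treated in this discussion, which concerns one orientation and one path.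

The structures leave open where the saddle point stands, how high it stands and what the two new bonds look like there. Two matters of convention come in at this point. For what comes, the level is B3LYP-D3(BJ)/def2-SVP in the gas phase, the energies are given in electronic energy and a barrier is counted from the complex of the two partners, unless something else is named. Charges are IAO charges and bond orders are Wiberg bond orders in the IAO basis.

The atoms to watch are N1 and C5 on one side, N3 and C6 on the other. 1% into the stretch of the path in which the bonds change, the electronic energy at B3LYP-D3(BJ)/def2-SVP in the gas phase stands at 11.7 kcal/mol above the complex of the two partners; N1-C5 is 2.49 Å long (bond order 0.07), N3-C6 is 2.48 Å long (0.07).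

Where does the transition state lie? The transition state comes at 30% of the stretch of the path in which the bonds change.

How high does that saddle point stand? The computed climb comes out as a barrier of 19.1 kcal/mol in electronic energy above the complex of the two partners at B3LYP-D3(BJ)/def2-SVP in the gas phase. Beside it stands a barrier of 23.8 kcal/mol in electronic energy above the complex of the two partners at ωB97M-V/def2-TZVP//B3LYP-D3(BJ)/def2-SVP in the gas phase.

What do N1-C5 and N3-C6 look like at that point? 30% into the stretch of the path in which the bonds change, the electronic energy at B3LYP-D3(BJ)/def2-SVP in the gas phase stands at 19.1 kcal/mol above the complex of the two partners; N1-C5 is 2.23 Å long (bond order 0.26), N3-C6 is 2.11 Å long (0.33).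

Is this transition state early or late? Early or late is judged here by the bond orders: on average the two forming bonds have come 22% of their way at the transition state (early under 40%, late over 60%), which makes it early; the place on the way, in per cent of the stretch, is a second measure. Along the path the bonds change in one stage.

Then the bonds to look at are N1-C5 and N3-C6. 96% into the stretch of the path in which the bonds change, the electronic energy at B3LYP-D3(BJ)/def2-SVP in the gas phase stands at 53.7 kcal/mol below the complex of the two partners; N1-C5 is 1.51 Å long (bond order 1.13), N3-C6 is 1.40 Å long (1.27). At 96% of that stretch the path is not yet at its end: the energy there lies 15.9 kcal/mol above the minimum at the product end of the path. The calculation gives a reaction energy of -69.6 kcal/mol in electronic energy between the minima at the two ends of the path at B3LYP-D3(BJ)/def2-SVP in the gas phase.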